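Let's begin with the ring in which the bonds change: at the saddle point of this step the reacting atoms form a ring of six atoms, and the shape is endo. Which step? Here it is as drawn, with labels on the reacting atoms: `COc1cccc([C@H:9]2[CH:5]=[CH:3][CH2:8][S@:2](=O)[O:1]2)c1>>COc1cccc(/[CH:9]=[CH:5]\[CH:3]=[CH2:8])c1.O=[S:2]=[O:1]`.

Read the left side with me. C9 carries the aryl ring with its methoxy group and is bonded to O1 and to C5. C5 is double-bonded to C3, C3 is bonded to C8, C8 to S2, and S2 to O1, which closes the ring of the drawn molecule. S2 also carries a second oxygen.

What has to change to reach the right side? Two bonds break, C8-S2 and C9-O1. C3-C5 drops to a single bond, C5-C9 rises to a double bond, C8-C3 rises to a double bond, and O1-S2 rises to a double bond. You are left with the four carbons C9, C5, C3 and C8 in one chain, and with S2 and its two oxygens as a separate molecule. The step drawn here, read from left to right, is a retro-hetero-Diels-Alder loss of sulfur dioxide from a sultine to a diene.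

Where does the geometry come from? The saddle point and the minima on both sides were optimised at B3LYP-D3(BJ)/def2-SVP. Every other level you meet here is a single point on those structures. So three questions are open. How high is the barrier? What energy separates the two sides? And how far do these numbers differ from level to level?

Unless something else is named, an energy here is an electronic energy at B3LYP-D3(BJ)/def2-SVP in the gas phase, and a barrier is counted from the reactant at its lowest located minimum. Start with the level of the geometry. The calculation gives a barrier of 19.9 kcal/mol in electronic energy above the reactant at its lowest located minimum at B3LYP-D3(BJ)/def2-SVP in the gas phase. Between the two sides it finds a 12.7 kcal/mol reaction energy in electronic energy between the separate, relaxed molecules of the two sides at B3LYP-D3(BJ)/def2-SVP in the gas phase.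

Now keep the functional and change the basis set. What does that single point say? The saddle point comes out at a barrier of 15.0 kcal/mol in electronic energy above the reactant at its lowest located minimum at B3LYP-D3(BJ)/def2-TZVP//B3LYP-D3(BJ)/def2-SVP in the gas phase. In electronic energy in the gas phase, the change from B3LYP-D3(BJ)/def2-SVP to B3LYP-D3(BJ)/def2-TZVP//B3LYP-D3(BJ)/def2-SVP lowers the barrier, counted from the reactant at its lowest located minimum, by 4.9 kcal/mol. For the two sides, you get a 2.3 kcal/mol reaction energy in electronic energy between the separate, relaxed molecules of the two sides at B3LYP-D3(BJ)/def2-TZVP//B3LYP-D3(BJ)/def2-SVP in the gas phase.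

Next, keep the basis set of the geometry and change the functional. What do you get there? The saddle point now stands at a barrier of 25.3 kcal/mol in electronic energy above the reactant at its lowest located minimum at PBE0-D3(BJ)/def2-SVP//B3LYP-D3(BJ)/def2-SVP in the gas phase. In electronic energy in the gas phase, the change from B3LYP-D3(BJ)/def2-SVP to PBE0-D3(BJ)/def2-SVP//B3LYP-D3(BJ)/def2-SVP raises the barrier, counted from the reactant at its lowest located minimum, by 5.5 kcal/mol. For the two sides, the calculation gives a 20.1 kcal/mol reaction energy in electronic energy between the separate, relaxed molecules of the two sides at PBE0-D3(BJ)/def2-SVP//B3LYP-D3(BJ)/def2-SVP in the gas phase. Outside that comparison, ωB97M-V/def2-TZVP, which benchmarks usually find more accurate, gives this step a barrier of 25.6 kcal/mol on the same geometries. ωB97M-V/def2-TZVP also gives this step a reaction energy of +8.7 kcal/mol, though it may overshoot there.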